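Notes to self on the acyl shift in `C[C:6](=O)[C@@H:1](O)[N:4]=[C:7]=O`, which ends as `C[C:6](=O)[N:4]1[C:7](=O)[C@@H:1]1O`.

Start with what sits where. C1 is the carbinol carbon: it carries a hydroxyl group, a hydrogen, the acetyl carbon C6 and the isocyanate nitrogen N4. C6 is a ketone carbon with a methyl group on its other side. N4 is doubly bonded to C7, and C7 carries the terminal oxygen of the isocyanate. In the product the acetyl group is on nitrogen, and N4, C7 and C1 make up a three-membered ring that keeps the carbonyl oxygen on C7 and the hydroxyl group on C1. The bookkeeping has three entries. C6-N4 forms. C1-C7 forms. C1-C6 breaks. At the transition state the reacting atoms C1, C6, N4 and C7 form a ring of four atoms.

What would one expect from the drawings alone? The forecaster reasoned that the lone pair on nitrogen would start things by reaching for the acetyl carbon. It expected C6-N4 to change before C1-C7, with the ring closure onto the isocyanate carbon coming at the end. The forecaster concluded that a separate phase of bond making would come behind the saddle point, so that the path would run in two stages. The forecaster judged the small ring to be a costly product, so the transition state should be late. It also expected a very costly barrier, since a carbon-carbon bond would have to go in a neutral molecule with nothing around to help.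

Now the computed path. Conventions, so I do not trip over them later: the level is B3LYP-D3(BJ)/def2-SVP in the gas phase and the energies are given in electronic energy, unless something else is named; a barrier is counted from the minimum at the reactant end of the path. Also, the charges are IAO charges and the bond orders are of Wiberg's kind, in the IAO basis.

The thing to watch is the set of three distances around C1, C6, N4 and C7, and what the bond orders say at each stop. On the way up to the top, 51% into the stretch of the path in which the bonds change, the electronic energy at B3LYP-D3(BJ)/def2-SVP in the gas phase stands at 81.8 kcal/mol above the minimum at the reactant end of the path; C1-C7 is 1.76 Å long (bond order 0.40), C6-N4 is 1.74 Å long (0.41), C1-C6 is 1.73 Å long (0.64).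

Where is the top itself? In the calculation, the transition state comes at 62% of the stretch of the path in which the bonds change. The height there is an 86.8 kcal/mol barrier in electronic energy above the minimum at the reactant end of the path at B3LYP-D3(BJ)/def2-SVP in the gas phase. A single-point check on the same geometries gives an 85.5 kcal/mol barrier in electronic energy above the minimum at the reactant end of the path at ωB97M-V/def2-TZVP//B3LYP-D3(BJ)/def2-SVP in the gas phase. As for the number: the blind forecast of 55.0 kcal/mol for the barrier in electronic energy above the minimum at the reactant end of the path at B3LYP-D3(BJ)/def2-SVP in the gas phase lies 31.8 kcal/mol under the calculated value.

Position of the saddle point next. The blind forecast that the transition state would be late does not hold: judged by how far the bond changes have come, the transition state is central.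

Next stop is on the product side of the top. Look again at the same three bonds, and at whether the acetyl carbon still has a hold on C1. Here, 73% into the stretch of the path in which the bonds change, the electronic energy at B3LYP-D3(BJ)/def2-SVP in the gas phase stands at 82.0 kcal/mol above the minimum at the reactant end of the path; C1-C7 is 1.58 Å long (bond order 0.73), C6-N4 is 1.62 Å long (0.69), C1-C6 is 1.90 Å long (0.32).

How do the three changes sit relative to each other along the stretch? The halfway marks are the cleanest thing to write down: C1-C7 reaches half of its change at 55% of the stretch of the path in which the bonds change, C6-N4 reaches half of its change at 60% of that stretch, and C1-C6 reaches half of its change at 63% of that stretch.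

Regarding the sequence of the two new bonds, the blind forecast that C6-N4 would change before C1-C7 along the path stays open: the calculation does not settle it.

Finally the overall form of the profile: the forecast that the path would run in two stages does not hold: the path runs in one stage.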